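`[cH:6]1cccc[c:5]1[C:7]1([O:11][CH2:1][C@H:4]([CH2:3]NCc2ccccc2)[O:2][CH2:10]1)[c:9]1cccc[cH:8]1`

I begin with the ring that moves: C4, C1, O11, C7, C10 and O2, in that order around the loop. Here is the molecule: `[cH:6]1cccc[c:5]1[C:7]1([O:11][CH2:1][C@H:4]([CH2:3]NCc2ccccc2)[O:2][CH2:10]1)[c:9]1cccc[cH:8]1` O2 and O11 face each other across the ring. No bond forms or breaks: this is a 1,4-dioxane ring leaving its chair. C7 carries a pair of phenyl rings. C4 carries C3, and C3 leads through a nitrogen to a benzyl group. A neural network potential named OrbMol v2 supplied the structures and energies. I place the groups before anything else. C3 on C4 is equatorial, C5 on C7 is axial and C9 on C7 is equatorial in the starting chair. The path starts from this chair, which need not be the lower one.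

The forecaster began from the bare ring with its opposed oxygens, judging that short carbon-oxygen bonds kept it stiff and that eclipsing had to develop around the carbon-carbon bonds at the saddle point. The forecaster then saw that C7 forced one phenyl, on C5, to sit axial, pressing on the axial hydrogen at C1 and on the lone pairs of O2, a moderate but real strain with only one true hydrogen contact. Going over to the twist-boat splayed both aryl groups and relieved that contact, and the end form was thought to gain on the parent ring. The barrier was thought to fall less, since partial eclipsing around C7-C10 or C7-O11 still drove bulky aryl groups past neighbouring ring bonds. The side chain on C4 was judged cheap, any contact from its amine hydrogen to O2 cancelling between the forms, and the benzyl group was taken as a spectator. The forecaster settled on a barrier a little under the parent's and a twist-boat well above the chair.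

Now I follow the path. The ring starts as a chair and ends as a twist-boat. The group joined through C7-C5 turns as well. The group joined through C7-C9 turns as well. I check where the energies come from. The potential stands in for ωB97M-V in def2-TZVPD. I set my scale before reading anything. Barriers count from the starting form, as gas-phase electronic energy. I leave the chair, and the path takes a climb of 9.8 kcal/mol to the saddle point. The path started from one starting conformer. The guess for the barrier, 9.5 kcal/mol, was 0.3 kcal/mol too low. I come down from the saddle point into the twist-boat. The step ends 5.7 kcal/mol above its start. The forecast of 5.0 kcal/mol for the end minus the start came out 0.7 kcal/mol too low. I note 4.1 kcal/mol for the reverse step. I stop the path here. The step stops short of the inverted chair, which was not computed.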